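The drawing holds the whole step: `CCC(=O)[C:9](/[CH:4]=[CH:5]/COC[CH:8]=[CH2:2])=[CH2:7]>>CCC(=O)[C:9]1=[CH:4][C@H:5]2COC[C@H:8]2[CH2:2][CH2:7]1`. C9 carries the ketone carbonyl with its ethyl group and is joined to C7, a methylene end, and to C4. C5, the other end of the C4-C5 double bond, carries a methylene group that leads through the ether oxygen and a second methylene group to C8, and C8 is double-bonded to the terminal C2.

The step drawn here, read from left to right, is an intramolecular Diels-Alder reaction.

Which bonds change? Two bonds form, C5-C8 and C7-C2. In the same step C4-C9 rises to a double bond, C5-C4 drops to a single bond, C9-C7 drops to a single bond and C8-C2 drops to a single bond. The product `CCC(=O)C1=C[C@H]2COC[C@H]2CC1` carries a six-membered ring of carbon atoms fused to a five-membered ring that holds the ether oxygen.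

Where do the structures come from? The saddle point and the minima on both sides were optimised at B3LYP-D3(BJ)/def2-SVP, and every other level is a single point on those geometries. At the saddle point, the ring fusion is cis.

How high is the barrier, and how far does its number differ from level to level? Unless the sentence names something else, read every energy as electronic energy at B3LYP-D3(BJ)/def2-SVP in the gas phase and every barrier as measured from the reactant at its lowest located minimum.

Start with the dispersion term: at B3LYP-D3(BJ)/def2-SVP, in electronic energy, the D3(BJ) dispersion term lowers the barrier, counted from the reactant at its lowest located minimum, by 6.3 kcal/mol. Next, a change of basis set: in electronic energy in the gas phase, the change from B3LYP-D3(BJ)/def2-SVP to B3LYP-D3(BJ)/6-31G(d)//B3LYP-D3(BJ)/def2-SVP lowers the barrier, counted from the reactant at its lowest located minimum, by 1.3 kcal/mol. Then another functional on the same basis set: in electronic energy in the gas phase, the change from B3LYP-D3(BJ)/def2-SVP to PBE0-D3(BJ)/def2-SVP//B3LYP-D3(BJ)/def2-SVP lowers the barrier, counted from the reactant at its lowest located minimum, by 2.0 kcal/mol. For the first of the two remaining levels, in electronic energy in the gas phase, the change from B3LYP-D3(BJ)/def2-SVP to ωB97X-D/6-311+G(d,p)//B3LYP-D3(BJ)/def2-SVP raises the barrier, counted from the reactant at its lowest located minimum, by 4.0 kcal/mol. For the second, in electronic energy in the gas phase, the change from B3LYP-D3(BJ)/def2-SVP to ωB97X-D/def2-TZVP//B3LYP-D3(BJ)/def2-SVP raises the barrier, counted from the reactant at its lowest located minimum, by 4.8 kcal/mol.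

What, then, are the barriers themselves? Level after level on the same structures (the saddle point and the minima on both sides, from B3LYP-D3(BJ)/def2-SVP), the barrier in electronic energy above the reactant at its lowest located minimum in the gas phase reads 16.6 kcal/mol at B3LYP-D3(BJ)/def2-SVP, 22.9 kcal/mol at B3LYP/def2-SVP, 15.3 kcal/mol at B3LYP-D3(BJ)/6-31G(d), 14.6 kcal/mol at PBE0-D3(BJ)/def2-SVP, 20.6 kcal/mol at ωB97X-D/6-311+G(d,p) and 21.4 kcal/mol at ωB97X-D/def2-TZVP.

Now the reaction energies, with the levels in the same order. The calculation gives the step a reaction energy of -41.5 kcal/mol in electronic energy between the reactant and the product, each at its lowest located minimum at B3LYP-D3(BJ)/def2-SVP in the gas phase. Next comes a reaction energy of -37.0 kcal/mol in electronic energy between the reactant and the product, each at its lowest located minimum at B3LYP/def2-SVP//B3LYP-D3(BJ)/def2-SVP in the gas phase, then a reaction energy of -42.4 kcal/mol in electronic energy between the reactant and the product, each at its lowest located minimum at B3LYP-D3(BJ)/6-31G(d)//B3LYP-D3(BJ)/def2-SVP in the gas phase. After these stands a reaction energy of -52.3 kcal/mol in electronic energy between the reactant and the product, each at its lowest located minimum at PBE0-D3(BJ)/def2-SVP//B3LYP-D3(BJ)/def2-SVP in the gas phase. Last come a reaction energy of -46.0 kcal/mol in electronic energy between the reactant and the product, each at its lowest located minimum at ωB97X-D/6-311+G(d,p)//B3LYP-D3(BJ)/def2-SVP in the gas phase and a reaction energy of -45.1 kcal/mol in electronic energy between the reactant and the product, each at its lowest located minimum at ωB97X-D/def2-TZVP//B3LYP-D3(BJ)/def2-SVP in the gas phase.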